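`CC(C)[C:10](=[O:5])[CH:4]=[C:2]=[O:7].C1C[C:8](=[O:6])C1>>CC(C)[C:10]1=[CH:4][C:2](=[O:7])[O:6][C:8]2(CCC2)[O:5]1`

`FC(F)(F)[C:10]([CH:4]=[C:2]=[O:7])=[O:5].C1C[C:8](=[O:6])C1>>FC(F)(F)[C:10]1=[CH:4][C:2](=[O:7])[O:6][C:8]2(CCC2)[O:5]1`

The two reactions shown share their class: either one, taken from left to right as drawn, is a [4+2] cycloaddition of an alpha-oxoketene with a carbonyl compound to a 1,3-dioxin-4-one.

One group separates the two reactions: C10 bears an isopropyl group in the isopropyl member and a trifluoromethyl group in the trifluoromethyl member. The left-hand side of each reaction consists of two separate molecules. One is the alpha-oxoketene, an open chain in which C10 bears the ketone oxygen O5 and is bonded to C4, and C4 is bonded to the ketene carbon C2, which bears O7. The other is a four-membered cyclic ketone, with O6 on its carbonyl carbon C8. The right-hand side of each reaction is one molecule, in which a new six-membered ring shares one atom with the four-membered ring. The new ring runs through C10, C4, C2, O6, C8 and O5. In both members, the right-hand side has two new bonds, O5-C8 and C2-O6. C10-C4 rises to a double bond. O5-C10, C4-C2 and C8-O6 each drop to a single bond. On both sides the changed group is attached directly to C10, an atom at one end of both O5-C10 and C10-C4. C10 belongs to neither new bond, but it is bonded to O5, an end of O5-C8.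

Structures are not part of the comparison: reactants and products are the gas-phase ones in both media; for both members the reaction energy is taken between the separate, relaxed molecules of the two sides, right-hand side less left-hand side; neither the kind of energy nor the level changes: each number is an electronic reaction energy at B3LYP-D3(BJ)/def2-SVP; lower means more negative or less positive, and a lower member is named only where the two differ by more than 1.0 kcal/mol.

The reaction energies in the gas phase are -30.9 kcal/mol (the isopropyl member) and -29.9 kcal/mol (the trifluoromethyl member), 1.0 kcal/mol from each other: no lower member is named.

Taken in a conductor-like polarizable continuum model of toluene, the reaction energy is -29.7 kcal/mol in the isopropyl member's case and -28.4 kcal/mol in the trifluoromethyl member's: a difference of 1.3 kcal/mol, and the isopropyl member lies lower.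

The difference, the trifluoromethyl member's reaction energy less the isopropyl member's, is what a formal exchange would cost or give: the trifluoromethyl member's reaction forwards together with the isopropyl member's backwards.

On going from the gas phase to the conductor-like model of toluene the reaction energy of the isopropyl member shifts by +1.2 kcal/mol, the one of the trifluoromethyl member by +1.5 kcal/mol; the difference was +1.0 kcal/mol and becomes +1.3 kcal/mol: a change of 0.3 kcal/mol.

For 824 pairs from 468 reactions of the class, one reaction energy shifts by 0.9 kcal/mol and a pair's difference by 0.3 kcal/mol (median sizes); in eight pairs out of ten the difference changes by 0.6 kcal/mol at most; ranking is possible in the gas phase for 551 pairs: in the conductor-like model of toluene the ranking comes out the same in 524, opposite in none, too close to call in 27; this pair was itself counted.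

For a pair of the class that was not counted, take the difference in the conductor-like model of toluene to be its value in the gas phase: within 0.6 kcal/mol of that value eight times out of ten; in 524 of the 551 ranked pairs the lower member stays the same; single reaction energies are shifted at least twice as much, 0.9 kcal/mol against 0.3 kcal/mol in the median; the accuracy of the continuum model is not what these counts test.

Carried over unchanged, this pair's difference would be off by 0.3 kcal/mol, within the 0.6 kcal/mol allowed; and a ranking is possible in the conductor-like model of toluene (the isopropyl member lower) but not in the gas phase.

How often such an estimate holds was counted on some computed cases of the class; for further cases it may hold less often.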